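Here is a step, `[H]/N=[C:8](\C)[N+:9](=[C:5](C)C)[CH-:3]C>>[H]/N=[C:8](\C)[CH:3](C)[N:9]=[C:5](C)C`: how far apart do two kinds of calculation put its barrier, and what should I allow for on a next step like it?

Begin with the bonds to be made and broken: C3-C8 has to form and C8-N9 has to break. In this step, as in every member of its class, a carbon-carbon bond forms and a carbon-nitrogen bond breaks; the members are steps that start from one molecule, all from a public data set and recomputed here. For the class it counts which bonds change and which of them share an atom, nothing else in the molecule; no member has more than 10 non-hydrogen atoms.

The reactant is one neutral molecule with two formal charges on neighbouring atoms: plus on N9, minus on C3. N9 bears three carbons, C3 and C8 by single bonds and C5 by a double bond. C5 carries two methyl groups. C3 carries one methyl group and one hydrogen. C8 carries a methyl group and a double bond to a nitrogen that bears a hydrogen. At the saddle point C3, C8 and N9 form a ring of three atoms, and C5 lies outside it. In the product the new bond is C3-C8 and both formal charges are gone: C3 now bears C8, N9, its methyl group and its hydrogen, and N9 bears C3 and C5 alone.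

Electronic energies in the gas phase, barriers from the minimum at the reactant end of the path; both levels on geometries from B3LYP-D3(BJ)/def2-SVP. At B3LYP-D3(BJ)/def2-SVP this step's barrier is 21.4 kcal/mol, at ωB97M-V/def2-TZVP 20.5 kcal/mol: a move by -0.9 kcal/mol. Its class, 155 steps computed alike, has a median of +0.3 kcal/mol for that change, with eight of ten from -5.1 kcal/mol to +6.3 kcal/mol: this step lies inside that span. A small median move, +0.3 kcal/mol: the allowance is what to mind; the barrier at ωB97M-V/def2-TZVP of a next step computed alike is estimated by its barrier at B3LYP-D3(BJ)/def2-SVP with the class's median added, give or take 6.0 kcal/mol: in the class itself that held for eight of ten or more of the steps. With nothing added this step's barriers at B3LYP-D3(BJ)/def2-SVP and at ωB97M-V/def2-TZVP lie 0.9 kcal/mol apart; the class's median added gives a sum of 21.7 kcal/mol, 1.2 kcal/mol away: within the allowance; here the barrier at B3LYP-D3(BJ)/def2-SVP taken as it is lies nearer than the sum. This step is one of the 155 steps counted.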